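Notes to self on `CO[C:1]([O:7][C@@H:8](CC(C)C)[CH:5]=[CH2:9])=[CH2:6]>>CO[C:1](=[O:7])[CH2:6][CH2:9]/[CH:5]=[CH:8]/CC(C)C`. Read the drawn structures before anything else. C1 carries a methoxy group, the ether oxygen O7 and the terminal methylene C6. O7 is bonded to C8, a stereocentre that also holds an isobutyl chain and the vinyl group made of C5 and C9. So the chain C6, C1, O7, C8, C5, C9 runs from one terminal methylene to the other.

What has to happen to reach `CO[C:1](=[O:7])[CH2:6][CH2:9]/[CH:5]=[CH:8]/CC(C)C`? C6-C9 forms and O7-C8 breaks. Around them, C1-O7 rises to a double bond and gives the carbonyl of the methyl ester, and C8-C5 rises to a double bond, the new internal alkene. C6-C1 drops to a single bond, and C5-C9 drops to a single bond. At the saddle point the reacting atoms form a ring of six atoms, and its shape is a boat.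

Open questions for later reading: how high is the barrier at the level where the geometries were optimised, and what do the other levels give as single points on those same structures? How much of the barrier belongs to the dispersion term?

Convention for everything below: the level is B3LYP-D3(BJ)/def2-SVP in the gas phase and the energies are given in electronic energy, unless something else is named; a barrier is counted from the reactant at its lowest located minimum.

For the barriers, keeping the structures of the saddle point and of the minima on both sides as B3LYP-D3(BJ)/def2-SVP gave them, the barrier in electronic energy above the reactant at its lowest located minimum in the gas phase is 21.0 kcal/mol at B3LYP-D3(BJ)/def2-SVP, 20.8 kcal/mol at B3LYP/6-31G(d), 22.8 kcal/mol at B3LYP/def2-SVP, 18.9 kcal/mol at B3LYP-D3(BJ)/def2-TZVP, 27.5 kcal/mol at M06-2X/def2-TZVP and 24.8 kcal/mol at ωB97X-D/6-311+G(d,p).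

Reaction energies next, own level and then the others. For the geometry's own level the result is a -35.0 kcal/mol reaction energy in electronic energy between the separate, relaxed molecules of the two sides at B3LYP-D3(BJ)/def2-SVP in the gas phase. The single points give a -38.4 kcal/mol reaction energy in electronic energy between the separate, relaxed molecules of the two sides at B3LYP/6-31G(d)//B3LYP-D3(BJ)/def2-SVP in the gas phase, then a -36.6 kcal/mol reaction energy in electronic energy between the separate, relaxed molecules of the two sides at B3LYP/def2-SVP//B3LYP-D3(BJ)/def2-SVP in the gas phase. With the triple-zeta set comes a -35.9 kcal/mol reaction energy in electronic energy between the separate, relaxed molecules of the two sides at B3LYP-D3(BJ)/def2-TZVP//B3LYP-D3(BJ)/def2-SVP in the gas phase. The remaining two levels give a -33.6 kcal/mol reaction energy in electronic energy between the separate, relaxed molecules of the two sides at M06-2X/def2-TZVP//B3LYP-D3(BJ)/def2-SVP in the gas phase and a -38.2 kcal/mol reaction energy in electronic energy between the separate, relaxed molecules of the two sides at ωB97X-D/6-311+G(d,p)//B3LYP-D3(BJ)/def2-SVP in the gas phase.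

Now the shifts of the barrier, same order. Set against B3LYP-D3(BJ)/def2-SVP, B3LYP/6-31G(d)//B3LYP-D3(BJ)/def2-SVP moves the barrier, counted from the reactant at its lowest located minimum, by 0.2 kcal/mol, which counts as about the same, both in electronic energy in the gas phase. On the dispersion question, at B3LYP-D3(BJ)/def2-SVP, in electronic energy, the D3(BJ) dispersion term lowers the barrier, counted from the reactant at its lowest located minimum, by 1.8 kcal/mol. Set against B3LYP-D3(BJ)/def2-SVP, B3LYP-D3(BJ)/def2-TZVP//B3LYP-D3(BJ)/def2-SVP lowers the barrier, counted from the reactant at its lowest located minimum, by 2.1 kcal/mol, both in electronic energy in the gas phase. Set against B3LYP-D3(BJ)/def2-SVP, M06-2X/def2-TZVP//B3LYP-D3(BJ)/def2-SVP raises the barrier, counted from the reactant at its lowest located minimum, by 6.5 kcal/mol, both in electronic energy in the gas phase. Set against B3LYP-D3(BJ)/def2-SVP, ωB97X-D/6-311+G(d,p)//B3LYP-D3(BJ)/def2-SVP raises the barrier, counted from the reactant at its lowest located minimum, by 3.8 kcal/mol, both in electronic energy in the gas phase.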